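I start with what is drawn. The diene is `C=CC(=C)Br`, with labels `Br[C:9]([CH:6]=[CH2:3])=[CH2:4]`. Bromine sits on C9, an inner carbon. C3 and C4 are the two methylene ends. The other molecule is `O=C1C=CC(=O)C(F)=C1`, with labels `O=C1C=CC(=O)[CH:8]=[C:1]1F`. C1 bears the fluorine and C8 bears a hydrogen. Each of them is joined to a carbonyl carbon of the six-membered ring.

Which bonds must change? C3-C8 forms and C4-C1 forms. C6-C9 rises to a double bond. C3-C6, C9-C4 and C8-C1 each drop to a single bond. The reacting atoms make a ring of six atoms at the saddle point, and its shape is exo. The product is `O=C1C=CC(=O)[C@@]2(F)CC(Br)=CC[C@@H]12`.

Now the height, from the structures alone. The forecaster reasoned that the two carbonyl groups pull electron density out of the reacting double bond of the quinone and make it highly reactive. It thought that bromine leaves the diene only mildly activated. Fluorine on C1 was expected to hamper attack at that carbon slightly. The forecaster concluded that the barrier should be low to moderate. For the reaction energy, the forecaster reasoned that trading two pi bonds for two sigma bonds should release much energy, and it thought that the lost conjugation of the quinone would cost a small part of that.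

I need a convention now: the level is ωB97M-V/def2-TZVP//B3LYP-D3(BJ)/def2-SVP in the gas phase and the energies are given in electronic energy, unless something else is named; a barrier is counted from the separated molecules. The saddle point stands as an 18.3 kcal/mol barrier in electronic energy above the separated molecules at ωB97M-V/def2-TZVP//B3LYP-D3(BJ)/def2-SVP in the gas phase. On the height, the blind forecast of 14.0 kcal/mol for the barrier in electronic energy above the separated molecules at ωB97M-V/def2-TZVP//B3LYP-D3(BJ)/def2-SVP in the gas phase came out 4.3 kcal/mol too low. The product side comes out as a -46.9 kcal/mol reaction energy in electronic energy between the separate, relaxed molecules of the two sides at ωB97M-V/def2-TZVP//B3LYP-D3(BJ)/def2-SVP in the gas phase. The blind forecast of -34.0 kcal/mol for the reaction energy in electronic energy between the separate, relaxed molecules of the two sides at ωB97M-V/def2-TZVP//B3LYP-D3(BJ)/def2-SVP in the gas phase came out 12.9 kcal/mol too high.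

Next I change the kind of energy, one step at a time. With zero-point energy I get a 19.5 kcal/mol barrier in electronic energy with zero-point energy above the separated molecules at ωB97M-V/def2-TZVP//B3LYP-D3(BJ)/def2-SVP in the gas phase. The enthalpy version is a 19.0 kcal/mol barrier in enthalpy above the separated molecules at ωB97M-V/def2-TZVP//B3LYP-D3(BJ)/def2-SVP in the gas phase. The free energy version is a 33.1 kcal/mol barrier in free energy (harmonic, 1 atm) above the separated molecules at ωB97M-V/def2-TZVP//B3LYP-D3(BJ)/def2-SVP in the gas phase. Treating the low modes differently, I find a 33.8 kcal/mol barrier in free energy (low modes after Grimme, 1 atm) above the separated molecules at ωB97M-V/def2-TZVP//B3LYP-D3(BJ)/def2-SVP in the gas phase. The standard state of a free energy for dissolved species is a fixed reference concentration of each species, in place of a fixed reference pressure of a gas. With that change I have a 31.2 kcal/mol barrier in free energy (harmonic, 1 M) above the separated molecules at ωB97M-V/def2-TZVP//B3LYP-D3(BJ)/def2-SVP in the gas phase.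

Last, the starting point of the count. The two molecules can form a complex, and from it the calculation gives a 21.7 kcal/mol barrier in electronic energy above the complex of the two partners at ωB97M-V/def2-TZVP//B3LYP-D3(BJ)/def2-SVP in the gas phase.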